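Here is the drawing: `c1c(NC(=O)/[CH:4]=[CH:9]/C=C/C)c(=O)[nH]c([nH]1)=O.[CH:1]1=[CH:2]C[CH:6]=[CH:7]1.c1(cc(cc(C(F)(F)F)c1)C(F)(F)F)NC(=S)Nc1cc(cc(C(F)(F)F)c1)C(F)(F)F>>[CH:7]1[C@@H:6]2C[C@H:2]([CH:1]=1)[C@@H:4](C(=O)Nc1c[nH]c(=O)[nH]c1=O)[C@@H:9]2/C=C/C.S=C(Nc1cc(cc(C(F)(F)F)c1)C(F)(F)F)Nc1cc(cc(c1)C(F)(F)F)C(F)(F)F`. C4 carries the amide carbonyl group, and the amide nitrogen carries a ring with two nitrogens and two carbonyl groups of its own. That ring has six atoms. C9 carries the propenyl group, whose own double bond stays as it is on both sides of the drawing. In the cyclopentadiene, C2 and C6 are the two carbons bonded to the methylene carbon, while C1 and C7 carry only hydrogen beyond their ring bonds. The diaryl thiourea, with two trifluoromethyl groups on each aryl ring, appears unchanged on both sides.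

The reaction is a Diels-Alder reaction of an unsaturated carbonyl compound with a thiourea beside it.

Now the bookkeeping, read straight off the structures. C9-C6 forms at the carbon with the propenyl group, and C4-C2 forms at the carbon with the amide group. C9-C4 turns into a single bond, C6-C7 becomes a single bond, C1-C2 becomes a single bond, and C7-C1 becomes a double bond. OrbMol v2 (a neural network potential) supplied both energies and geometries. The potential stands in for ωB97M-V with def2-TZVPD. Geometries and energies both include a correction from a small network trained on like steps at the potential's target DFT level.

C9 and C4 carry very different groups. Do the two new bonds look alike at the saddle point? The transition state has C9-C6 measuring 2.11 Å and C4-C2 at 2.29 Å. For scale, the computation shows C9-C6 measuring 1.56 Å at the product end of the path and C4-C2 at 1.57 Å at the path's product end.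

Lengths are one measure, and bonding is another. A word on that measure: Wiberg bond orders were computed with GFN2-xTB. What do the new bonds look like by this measure? The saddle point carries a bond order of 0.36 for C9-C6 at the transition state and a bond order of 0.27 for C4-C2.

And what of the double bonds in the drawing? The substrate's reacting double bond shows a bond order of 1.38 for C9-C4. In the cyclopentadiene ring, the calculation finds a bond order of 1.42 for C6-C7 and a bond order of 1.48 for C1-C2. The bond between those two shows a bond order of 1.41 for C7-C1.

That leaves the energy, the thing I care about when planning a reaction. For what comes next, barriers are counted from the minimum at the start of the path, in gas-phase electronic energy; in that minimum the molecules lie together as a single complex. How high is the barrier? The calculation arrives at an activation barrier of 20.1 kcal/mol. And where does the step end? The step has a reaction energy that comes to -20.8 kcal/mol from one end of the path to the other, with the products still together as one complex. Just one starting conformer and arrangement of the partners was followed. A hydrogen bond that is not drawn joins a hydrogen on nitrogen of the diaryl thiourea to a carbonyl oxygen (two bonds from C4) at all three points. The carbonyl group on the alkene lies away from the diene (exo), and the other approach is not told here.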